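A: Read the starting material as drawn, `CO[C:3](=[CH2:1])[O:2][CH2:8]/[CH:6]=[CH:4]/C(C)C`. C3 carries a methoxy group, the terminal methylene C1 and the oxygen O2. O2 is bonded to the methylene C8, C8 to C6, and C6 is doubly bonded to C4, which bears an isopropyl group.

B: And the product?

A: It is `CO[C:3]([CH2:1][C@H:4](C(C)C)[CH:6]=[CH2:8])=[O:2]`. C3 is now the carbon of a methyl ester, with O2 as the carbonyl oxygen. C4 has become a stereocentre that holds the isopropyl group, the methylene C1 and a vinyl group made of C6 and C8.

B: Then name the bonds that have to change.

A: C1-C4 forms. O2-C8 breaks. C3-O2 rises to a double bond and so does C8-C6. C1-C3 drops to a single bond, and C6-C4 drops to a single bond as well.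

B: Six atoms, then. What shape do they take at the saddle point?

A: At the saddle point the reacting atoms form a ring of six atoms, and it is a chair. That geometry was optimised at B3LYP-D3(BJ)/def2-SVP in the gas phase, as were the minima on both sides.

B: The other levels are single points on those geometries. What does each of them do to the barrier, and what does it do to the reaction energy? Give me the convention before any number.

A: Throughout, barriers are counted from the reactant at its lowest located minimum; unless something else is named they are given in electronic energy, in the gas phase, at B3LYP-D3(BJ)/def2-SVP.

B: Start with the same functional name and the other basis set.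

A: Going from B3LYP-D3(BJ)/def2-SVP to B3LYP-D3(BJ)/def2-TZVP//B3LYP-D3(BJ)/def2-SVP, in electronic energy in the gas phase, lowers the barrier, counted from the reactant at its lowest located minimum, by 1.3 kcal/mol.

B: Now the next pair of levels.

A: Going from B3LYP-D3(BJ)/def2-SVP to PBE0-D3(BJ)/def2-SVP//B3LYP-D3(BJ)/def2-SVP, in electronic energy in the gas phase, raises the barrier, counted from the reactant at its lowest located minimum, by 3.2 kcal/mol. With the other basis set, going from B3LYP-D3(BJ)/def2-SVP to PBE0-D3(BJ)/def2-TZVP//B3LYP-D3(BJ)/def2-SVP, in electronic energy in the gas phase, raises the barrier, counted from the reactant at its lowest located minimum, by 2.0 kcal/mol.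

B: Two levels remain.

A: Going from B3LYP-D3(BJ)/def2-SVP to ωB97X-D/def2-SVP//B3LYP-D3(BJ)/def2-SVP, in electronic energy in the gas phase, raises the barrier, counted from the reactant at its lowest located minimum, by 6.2 kcal/mol. For the remaining one, going from B3LYP-D3(BJ)/def2-SVP to ωB97M-V/def2-TZVP//B3LYP-D3(BJ)/def2-SVP, in electronic energy in the gas phase, raises the barrier, counted from the reactant at its lowest located minimum, by 4.9 kcal/mol.

B: How high is the barrier itself at the level of the geometry?

A: The calculation finds a barrier in electronic energy above the reactant at its lowest located minimum at B3LYP-D3(BJ)/def2-SVP in the gas phase that comes to 19.2 kcal/mol.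

B: And the single points, in the same order?

A: Next to it stands a barrier in electronic energy above the reactant at its lowest located minimum at B3LYP-D3(BJ)/def2-TZVP//B3LYP-D3(BJ)/def2-SVP in the gas phase that comes to 17.9 kcal/mol. Then comes a barrier in electronic energy above the reactant at its lowest located minimum at PBE0-D3(BJ)/def2-SVP//B3LYP-D3(BJ)/def2-SVP in the gas phase that comes to 22.4 kcal/mol. Its partner is a barrier in electronic energy above the reactant at its lowest located minimum at PBE0-D3(BJ)/def2-TZVP//B3LYP-D3(BJ)/def2-SVP in the gas phase that comes to 21.2 kcal/mol. The fifth entry is a barrier in electronic energy above the reactant at its lowest located minimum at ωB97X-D/def2-SVP//B3LYP-D3(BJ)/def2-SVP in the gas phase that comes to 25.5 kcal/mol, and the series closes with a barrier in electronic energy above the reactant at its lowest located minimum at ωB97M-V/def2-TZVP//B3LYP-D3(BJ)/def2-SVP in the gas phase that comes to 24.1 kcal/mol.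

B: What about the reaction energy between ketene acetal and ester?

A: The optimised structures yield a reaction energy in electronic energy between the separate, relaxed molecules of the two sides at B3LYP-D3(BJ)/def2-SVP in the gas phase that comes to -34.1 kcal/mol. The single point beside it has a reaction energy in electronic energy between the separate, relaxed molecules of the two sides at B3LYP-D3(BJ)/def2-TZVP//B3LYP-D3(BJ)/def2-SVP in the gas phase that comes to -33.9 kcal/mol.

B: And the second pair?

A: There one computes a reaction energy in electronic energy between the separate, relaxed molecules of the two sides at PBE0-D3(BJ)/def2-SVP//B3LYP-D3(BJ)/def2-SVP in the gas phase that comes to -35.3 kcal/mol, followed by a reaction energy in electronic energy between the separate, relaxed molecules of the two sides at PBE0-D3(BJ)/def2-TZVP//B3LYP-D3(BJ)/def2-SVP in the gas phase that comes to -34.6 kcal/mol.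

B: The remaining two?

A: These come out as a reaction energy in electronic energy between the separate, relaxed molecules of the two sides at ωB97X-D/def2-SVP//B3LYP-D3(BJ)/def2-SVP in the gas phase that comes to -36.6 kcal/mol and a reaction energy in electronic energy between the separate, relaxed molecules of the two sides at ωB97M-V/def2-TZVP//B3LYP-D3(BJ)/def2-SVP in the gas phase that comes to -35.5 kcal/mol.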